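A: The forecaster's first thought on seeing `FC(F)(F)[C:2]1=[C:8](C(F)(F)F)[C@@H:7]2O[C@H:3]1[CH:5]=[CH:4]2>>FC(F)(F)[C:2]#[C:8]C(F)(F)F.o1[cH:7][cH:4][cH:5][cH:3]1` was that the two sides of the molecule would behave alike. The step drawn here, read from left to right, is a retro-Diels-Alder loss of an alkyne from a 7-oxanorbornadiene to a furan.

B: What can be read off the drawing?

A: C2 and C8 share a double bond, and each bears a trifluoromethyl group. C3 and C7 are the bridgehead carbons, joined through the oxygen, and C4 and C5 carry the second double bond. C7-C8 and C3-C2 break. That leaves the alkyne `FC(F)(F)C#CC(F)(F)F` and furan, `c1ccoc1`.

B: How did the forecaster get from there to the geometry?

A: It reasoned that both bridgehead carbons bear a hydrogen and the oxygen bridge. C3-C2 and C7-C8 should therefore stretch by the same amount. The forecaster expected both to reach one common length at the transition state. The forecaster pictured the furan fragment close to flat and the alkyne fragment close to linear at that point. It concluded that the products would be largely preformed and the transition state late.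

B: And the height of the climb?

A: The forecaster argued that the oxygen bridge should weaken the bridgehead bonds. It reasoned that the regained stabilisation of furan would pay back a good part of the cost of breaking two carbon-carbon single bonds. The alkyne product should offer a smaller driving force than an expelled arene would. The forecaster assumed that the trifluoromethyl groups would hold the adduct together somewhat. It concluded that these effects would balance at one definite barrier.

B: Then the calculation. Where do the breaking bonds start?

A: The optimised reactant has C7-C8 measuring 1.56 Å at the reactant end of the path and C3-C2 measuring 1.56 Å.

B: And at the saddle point?

A: The structure there has C7-C8 measuring 2.16 Å at the transition state. The forecast of 2.22 Å for C7-C8 is 0.06 Å longer than the calculated value and counts as a hit.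

B: The partner bond?

A: The same structure has C3-C2 measuring 2.17 Å. The forecast of 2.22 Å for C3-C2 is 0.05 Å longer than the calculated value and counts as a hit. It carries a single imaginary frequency of 403i cm-1, and C7-C8 makes up 50% of the stretching of the two breaking bonds in the imaginary mode. C3-C2 makes up 50% of the stretching of the two breaking bonds in the imaginary mode.

B: What do the bond orders say?

A: By bond order is meant the Wiberg bond order in the IAO basis, by charge the IAO charge, at B3LYP-D3(BJ)/def2-SVP. The saddle point has a C7-C8 bond order of 0.36 at the transition state and a C3-C2 bond order of 0.36. On average the two breaking bonds stand at 62% of their change in bond order, and the structure has a synchronicity of 1.00 at the transition state.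

B: And the rest of the skeleton?

A: In the furan half the saddle point has a C7-C4 bond order of 1.31 at the transition state, a C5-C3 bond order of 1.31 and a C4-C5 bond order of 1.55. The alkyne half has a C2-C8 bond order of 2.35.

B: What about the charges on the carbons of the breaking bonds?

A: C2 has -0.04 e on C2 at the reactant end of the path and -0.10 e on C2 at the transition state. On the bridgehead side, C7 has 0.08 e on C7 at the reactant end of the path and 0.06 e on C7 at the transition state.

B: What shape has the path?

A: The path has a single stage, and along the path C3-C2 and C7-C8 change together.

B: Now the position of the saddle point along that path.

A: The blind forecast that the transition state would be late holds: the transition state is late.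

B: That leaves the energies.

A: Unless something else is named, an energy here is an electronic energy at ωB97M-V/def2-TZVP on geometries from B3LYP-D3(BJ)/def2-SVP in the gas phase, and a barrier is counted from the minimum at the reactant end of the path. The step comes with a reaction energy of 21.0 kcal/mol in electronic energy between the minima at the two ends of the path at ωB97M-V/def2-TZVP//B3LYP-D3(BJ)/def2-SVP in the gas phase.

B: And how high is the climb?

A: The calculation gives a 37.9 kcal/mol barrier in electronic energy above the minimum at the reactant end of the path at ωB97M-V/def2-TZVP//B3LYP-D3(BJ)/def2-SVP in the gas phase. The blind forecast of 36.0 kcal/mol for the barrier in electronic energy above the minimum at the reactant end of the path at ωB97M-V/def2-TZVP//B3LYP-D3(BJ)/def2-SVP in the gas phase lies 1.9 kcal/mol under the calculated value and counts as a hit.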